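`C[N+:9](C)([O-:2])[CH2:4][CH2:6]C(=O)C(F)(F)F`

Of the bonds H6-O2, H6-C6 and C4-N9, which has to be made and which have to be broken in `C[N+:9](C)([O-:2])[CH2:4][CH2:6]C(=O)C(F)(F)F>>C[N:9](C)[OH:2].O=C(C(F)(F)F)[CH:6]=[CH2:4]`?

As drawn, from left to right, this step is a Cope elimination.

H6-O2 is new on the product side; H6-C6 and C4-N9 are gone. H6 passes from C6 to O2, and N9 parts from C4.

What becomes of the link between the two carbons? C6-C4, a single bond in the reactant, rises to a double bond in the product.

What is the molecule on the left? `C[N+:9](C)([O-:2])[CH2:4][CH2:6]C(=O)C(F)(F)F` is an amine oxide. N9 carries a formal positive charge and O2, joined only to N9, a formal negative charge. Besides O2, N9 bears two methyl groups and C4. C4 is a methylene carbon between N9 and C6. C6, also a methylene carbon, holds H6 and a carbonyl group, whose carbon bears a trifluoromethyl group.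

What stands on the right? Two separate molecules. `C[N:9](C)[OH:2]` is a neutral hydroxylamine: N9, with no formal charge, carries its two methyl groups and O2, and O2 carries the former H6. `[CH2:4]=[CH:6]C(=O)C(F)(F)F` is a vinyl ketone: C4 is the methylene end of the double bond, and C6, with one hydrogen, holds the carbonyl group.

The energies are electronic, in the gas phase; one set of geometries, optimised at B3LYP-D3(BJ)/def2-SVP, serves both levels; each reaction energy is taken between the separate, relaxed molecules of the two sides. At B3LYP-D3(BJ)/def2-SVP this step's reaction energy is 13.4 kcal/mol; at B3LYP-D3(BJ)/def2-TZVP it is 8.7 kcal/mol: the reaction energy shifts by -4.7 kcal/mol. In this class, with 61 steps counted, the same change of level shifts the reaction energy by -3.0 kcal/mol in the median, by -4.3 kcal/mol to -2.0 kcal/mol in eight of ten; this step is among those counted and lies under that span. For a further step in this class, take 3.0 kcal/mol off the value at B3LYP-D3(BJ)/def2-SVP, and the result estimates its reaction energy at B3LYP-D3(BJ)/def2-TZVP; the margin is 1.3 kcal/mol, that span's farthest reach from its median; it is the shift's spread that the margin measures: how near either level comes to the true value is another matter. On this step: 13.4 kcal/mol less 3.0 kcal/mol gives 10.4 kcal/mol; the value computed at B3LYP-D3(BJ)/def2-TZVP is 8.7 kcal/mol, a gap of 1.7 kcal/mol, outside the margin.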